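The 4-pyridyl member is drawn as `O=[C:8]1[CH:1]=[C:4](c2ccncc2)[C@@H:3]1F>>O=[C:8]=[CH:1]/[C:4](c1ccncc1)=[CH:3]\F`, the oxazol-2-yl member as `O=[C:8]1[CH:1]=[C:4](c2ncco2)[C@@H:3]1F>>O=[C:8]=[CH:1]/[C:4](c1ncco1)=[CH:3]\F`.

Taken from left to right as drawn, the one reaction is an electrocyclic ring opening of a cyclobutenone to a vinylketene and so is the other.

Both members share one framework on the left-hand side: a four-membered carbon ring that holds a ketone carbon, a ring double bond and a ring carbon bearing fluorine and hydrogen. In both, C8 carries the carbonyl oxygen, C1 a hydrogen and C3 the fluorine. Both right-hand sides are open chains: the ring is gone, a ketene unit runs from the oxygen through C8 to C1, and the chain ends at C3 with its fluorine. The change of bonds is the same for the two members. C8-C3 breaks, and this opens the ring. C8-C1 rises to a double bond, C4-C3 rises to a double bond, and C1-C4 drops to a single bond. C3 is a stereocentre on the left-hand side and an alkene carbon on the right-hand side.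

The one group that is changed stands on C4. The 4-pyridyl member carries a six-membered ring with one nitrogen, joined through the carbon opposite that nitrogen; the oxazol-2-yl member carries a five-membered ring with one nitrogen and one oxygen, joined through the carbon between them. On both sides of each reaction this group is bonded directly to C4, the atom shared by C1-C4 and C4-C3, whose bonds change. C4 is no end of C8-C3; it is next to C3, which is.

Either member's reaction energy is a difference between the reactant and the product, each at its lowest located minimum: right-hand side less left-hand side; lower means more negative or less positive, and a lower member is named only where the two differ by more than 1.0 kcal/mol; the four numbers rest on the structures optimised at B3LYP-D3(BJ)/def2-SVP; neither the kind of energy nor the medium changes: each number is an electronic reaction energy in the gas phase.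

Taken at B3LYP/def2-SVP, the reaction energy is -2.6 kcal/mol in the 4-pyridyl member's case and -6.7 kcal/mol in the oxazol-2-yl member's, so that the oxazol-2-yl member lies 4.1 kcal/mol lower.

The reaction energies at B3LYP-D3(BJ)/def2-SVP are -3.7 kcal/mol (the 4-pyridyl member) and -7.4 kcal/mol (the oxazol-2-yl member): a difference of 3.7 kcal/mol, and the oxazol-2-yl member lies lower.

The difference, the oxazol-2-yl member's reaction energy less the 4-pyridyl member's, is itself a reaction energy: that of a formal exchange, the oxazol-2-yl member's reaction run forwards and the 4-pyridyl member's run backwards.

On going from B3LYP/def2-SVP to B3LYP-D3(BJ)/def2-SVP the reaction energy of the 4-pyridyl member shifts by -1.1 kcal/mol, the one of the oxazol-2-yl member by -0.7 kcal/mol; the difference was -4.1 kcal/mol and becomes -3.7 kcal/mol: a change of 0.4 kcal/mol.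

Within the class (350 counted pairs from 307 reactions), a pair's difference changes by a median of 0.4 kcal/mol, against 0.6 kcal/mol for a reaction energy alone, both as sizes; in eight pairs out of ten the change is 0.8 kcal/mol or less; a lower member can be named at B3LYP/def2-SVP in 253 pairs: at B3LYP-D3(BJ)/def2-SVP the same member is lower in 238, the other in none, and the call is too close in 15; this pair was itself counted.

Looking ahead to the next pair of this class, no correction is applied: the difference at B3LYP/def2-SVP is taken over at B3LYP-D3(BJ)/def2-SVP, and eight times out of ten that misses by 0.8 kcal/mol or less; the ranking is kept in 238 of 253 ranked pairs; the 0.4 kcal/mol of a difference compares with 0.6 kcal/mol for a reaction energy on its own: larger, though not double; the 0.8 kcal/mol reflects how the differences scatter, not how accurate either level is.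

For this pair the rule is off by 0.4 kcal/mol, a miss within the 0.8 kcal/mol that covers eight pairs in ten; and the oxazol-2-yl member keeps the lower reaction energy from B3LYP/def2-SVP to B3LYP-D3(BJ)/def2-SVP.

How often such an estimate holds was counted on some computed cases of the class; for further cases it may hold less often.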